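`N#CC[N:7]=[N+:4]=[N-:8].C[Se][CH:2]=[CH2:3]`

Two bonds have to be made in this step: N7-C2 forms and N8-C3 forms, joining the azide `N#CC[N:7]=[N+:4]=[N-:8]` to the vinyl selenide `[CH2:3]=[CH:2][Se]C`. No bond is broken outright. C2-C3 and N4-N7 drop to single bonds, and N4-N8 is drawn as a double bond in the product `C[Se][C@@H:2]1[CH2:3][N:8]=[N:4][N:7]1CC#N`. At the transition state the reacting atoms form a ring of five atoms. C2 carries the methylselanyl group, and N7 carries the cyanomethyl group, so these two substituents end up on neighbouring ring atoms.

How high is the saddle point, and what does that figure depend on? Which kind of energy is meant, and from which starting point is the climb counted? A convention has to be fixed before any value is quoted: energies are given in electronic energy at ωB97M-V/def2-TZVP//B3LYP-D3(BJ)/def2-SVP in the gas phase, unless something else is named, and a barrier is counted from the separated molecules.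

Under that convention the calculation gives a barrier of 17.3 kcal/mol in electronic energy above the separated molecules at ωB97M-V/def2-TZVP//B3LYP-D3(BJ)/def2-SVP in the gas phase. The vibrational terms come next. As a start, going from electronic energy to electronic energy with zero-point energy at B3LYP-D3(BJ)/def2-SVP in the gas phase raises the barrier, counted from the separated molecules, by 1.1 kcal/mol. For the thermal correction, going from electronic energy to enthalpy at B3LYP-D3(BJ)/def2-SVP in the gas phase moves the barrier, counted from the separated molecules, by 0.5 kcal/mol, which counts as about the same. The free energy of activation is the difference in free energy between the transition state and the state from which the count starts. With every mode treated as harmonic, the same saddle point has a barrier of 31.4 kcal/mol in free energy (harmonic, 1 atm) above the separated molecules at ωB97M-V/def2-TZVP//B3LYP-D3(BJ)/def2-SVP in the gas phase. Treating the low modes after Grimme yields a barrier of 31.9 kcal/mol in free energy (low modes after Grimme, 1 atm) above the separated molecules at ωB97M-V/def2-TZVP//B3LYP-D3(BJ)/def2-SVP in the gas phase. The standard state is a further convention, and changing it leads to a barrier of 29.5 kcal/mol in free energy (harmonic, 1 M) above the separated molecules at ωB97M-V/def2-TZVP//B3LYP-D3(BJ)/def2-SVP in the gas phase.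

From where else can the climb be counted? The two partners can meet ahead of the saddle point, which offers a second starting point. For this other zero the computed value is a barrier of 23.5 kcal/mol in electronic energy above the complex of the two partners at ωB97M-V/def2-TZVP//B3LYP-D3(BJ)/def2-SVP in the gas phase. The same saddle point also has a barrier of 26.1 kcal/mol in free energy (harmonic, 1 M) above the complex of the two partners at ωB97M-V/def2-TZVP//B3LYP-D3(BJ)/def2-SVP in the gas phase. How far apart do the two zeros lie? As to that distance, counted from the complex of the two partners the barrier in electronic energy at B3LYP-D3(BJ)/def2-SVP in the gas phase is 8.4 kcal/mol higher than counted from the separated molecules. One caution: in a basis of this size each partner borrows the other's basis functions once the two are close, which lowers the complex and the transition state by a few kcal/mol against the separated molecules (basis-set superposition).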